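`O=[c:7]1[o:8][n:4][c:1]([CH2:6]CC(F)(F)F)[o:9]1`

In the reaction as drawn, ring carbon C1 bears a chain of two methylene groups capped by a trifluoromethyl group, attached through the methylene carbon C6, and ring carbon C7 bears a doubly bonded oxygen outside the ring: `O=[c:7]1[o:8][n:4][c:1]([CH2:6]CC(F)(F)F)[o:9]1>>O=[C:7]=[O:8].FC(F)(F)C[CH2:6][N:4]=[C:1]=[O:9]`. The step drawn here, read from left to right, is a loss of carbon dioxide from a dioxazolone to an isocyanate (the Lossen type). The reactant is a five-membered ring of two carbons, two oxygens and one nitrogen. Within that ring, C1 is joined to N4 and O9, C7 is joined to O8 and O9, and N4 is joined to O8. N4 carries no substituent. The product side holds two separate molecules. One is carbon dioxide, in which C7 holds O8 and the oxygen that stood outside the ring. The other is the isocyanate, in which the chain ends at N4, with C1 and O9 as the two atoms beyond it. The one new bond is C6-N4. C6-C1 breaks, with C6 passing from C1 to N4. In the ring, N4-O8 breaks and C7-O9 breaks. C1-O9 rises to a double bond, and O8-C7 rises to a double bond. Only the level of the energy changes: the geometries are those of B3LYP-D3(BJ)/def2-SVP; by reaction energy is meant the difference between the separate, relaxed molecules of the two sides; the energies are electronic, in the gas phase. For this step the calculation gives a reaction energy of -42.8 kcal/mol at B3LYP/def2-SVP and of -39.4 kcal/mol at B3LYP-D3(BJ)/def2-SVP: the reaction energy shifts by +3.4 kcal/mol. Within the class, over 256 counted steps, the shift has a median of +3.5 kcal/mol, eight of ten from +3.2 kcal/mol to +4.2 kcal/mol; this step is among those counted and lies inside that span. For a further step of this class, the class's rule gives its reaction energy at B3LYP-D3(BJ)/def2-SVP as the one at B3LYP/def2-SVP plus 3.5 kcal/mol, give or take 0.7 kcal/mol, that span's farthest reach from its median; the margin tells how well the one level can stand in for the other in this class, not how accurate either is. Applied to this step, the rule turns -42.8 kcal/mol into -39.3 kcal/mol (plus 3.5 kcal/mol); the value computed at B3LYP-D3(BJ)/def2-SVP is -39.4 kcal/mol; the difference, 0.1 kcal/mol, is inside the margin.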